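`C[CH:3](O)/[CH:6]=[CH:8]\N`

The ring of atoms in which the bonds change runs through C3, H3, C6 and C8 at the saddle point of the step `C[CH:3](O)/[CH:6]=[CH:8]\N>>C[C:3]1(O)[CH:8](N)[CH2:6]1`. Sorted by what happens to the bonds, this step stands with steps that start from one molecule, from a public data set, recomputed at one level, in which likewise a carbon-carbon bond forms, a carbon-hydrogen bond forms, a carbon-hydrogen bond breaks and a carbon-carbon double bond becomes a single bond. The sorting looks at the changing bonds and at which of them share an atom, at nothing beyond in the molecule; the members hold up to 9 non-hydrogen atoms. The reactant is an open-chain amino alcohol with four carbons in its backbone. C3 is a saturated carbon: it bears a methyl group, a hydroxyl group and the hydrogen H3, and its fourth bond runs to C6. C6 and C8 are joined by a double bond, and each of the two carries one hydrogen of its own. C8 also bears the amino group, and the double bond is drawn with C3 and the amino group on the same side. Two bonds form and one breaks in this single step. C3-H3 breaks and C6-H3 forms, which places H3 on C6. C3-C8 forms in the same step, and C6-C8 drops to a single bond. The product is a cyclopropane, a ring of three carbons closed by the new bond between C3 and C8. In that ring C3 bears the methyl and hydroxyl groups, C6 is a methylene carbon that holds the former H3, and C8 bears the amino group and one hydrogen. Measured from the minimum at the reactant end of the path, the two barriers share one level, B3LYP-D3(BJ)/def2-SVP, which also gave geometries and harmonic frequencies; the gas counts as ideal, 1 atm, 298.15 K; in this class one molecule passes through the saddle point. Zero-point energy, thermal enthalpy and entropy all change on the way up; the first two changes, and minus the temperature times the third, make the electronic barrier a free energy of activation. This step's barrier is 81.0 kcal/mol in electronic energy and 79.5 kcal/mol in free energy: a correction of -1.5 kcal/mol. Among 53 steps of this class the correction runs from -4.1 kcal/mol to -1.1 kcal/mol in four cases of five, with -3.0 kcal/mol as its median; the step told here lies inside that range. For a further step of the class: its electronic barrier less 3.0 kcal/mol, margin 1.9 kcal/mol: enough in at least four of five counted steps. Checked on this step itself: 78.0 kcal/mol from the rule, 79.5 kcal/mol from the calculation, a distance of 1.5 kcal/mol, inside the margin.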